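What has to happen to the bonds in `COC(=O)C[S:1][O:2][CH2:6][C:9]#[CH:3]>>COC(=O)C[S@@:1]([CH:3]=[C:9]=[CH2:6])=[O:2]`, and what does the calculation give for the barrier of this step and for a next step of its class?

C3-S1 has to be made and C6-O2 has to be broken. As drawn, from left to right, this step is a [2,3]-sigmatropic rearrangement of a propargylic sulfenate to an allenyl sulfoxide.

The reactant is an open chain. At one end stands the methyl ester group, whose carbonyl carbon is joined to a methylene carbon, and that methylene carbon is joined to S1. S1 has two single bonds in the reactant, one to this methylene carbon and one to O2. O2 is singly bonded to C6, a methylene carbon bearing two hydrogens. C6 is singly bonded to C9, and C9 is triple-bonded to C3, which bears one hydrogen at the end of the chain. The atoms S1, O2, C6, C9 and C3 are linked in that sequence, and C3-S1 joins the two ends of it. At the saddle point S1, O2, C6, C9 and C3 form a ring of five atoms. The reacting carbons bear hydrogen alone beyond their links in the chain: two on C6, one on C3, none on C9. The one substituent on the reacting atoms is the methylene carbon with its ester group, and it stands on S1.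

In the product, C3-S1 is a new single bond and C6-O2 is lost. O2-S1 rises to a double bond, and S1 now bears O2, C3 and the methylene carbon of the ester side. C9-C6 rises to a double bond. C3-C9, a triple bond in the reactant, is a double bond in the product. C3, C9 and C6 make up an allene, with C9 as its middle carbon and C6 as a methylene end.

Barriers from the reactant at its lowest located minimum, in electronic energy, in the gas phase, on geometries optimised at B3LYP-D3(BJ)/def2-SVP. Between B3LYP-D3(BJ)/def2-SVP and B3LYP-D3(BJ)/def2-TZVP this step's barrier moves by -5.7 kcal/mol: from 20.7 kcal/mol to 15.0 kcal/mol. The 42 steps of its class computed alike show -5.3 kcal/mol in the median for that change, eight of ten between -6.0 kcal/mol and -4.3 kcal/mol: this step lies inside that span. A next step of this class computed alike: its barrier at B3LYP-D3(BJ)/def2-SVP plus the class's median, give or take 1.0 kcal/mol, is what to expect at B3LYP-D3(BJ)/def2-TZVP: it held in eight of ten or more of these steps. For this step too the sum came within the allowance: 15.4 kcal/mol, 0.4 kcal/mol from its barrier at B3LYP-D3(BJ)/def2-TZVP; taken as it is, the barrier at B3LYP-D3(BJ)/def2-SVP misses that at B3LYP-D3(BJ)/def2-TZVP by 5.7 kcal/mol; this step is one of the 42 steps counted.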